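`CCOc1cccc[n:7]1.C[C:3]1(C(F)(F)F)[O:1][O:8]1`

I start with the pyridine ring. The ethoxy group sits on the ring carbon right next to the ring nitrogen, N7. The other partner is a three-membered ring of one carbon and two oxygens. Its carbon is C3, which carries a methyl group and a trifluoromethyl group. Its oxygens are O1 and O8.

I write the step down before I think about it: `CCOc1cccc[n:7]1.C[C:3]1(C(F)(F)F)[O:1][O:8]1>>CCOc1cccc[n+:7]1[O-:1].C[C:3](C(F)(F)F)=[O:8]`. The step drawn here, read from left to right, is an oxidation of a pyridine at nitrogen to its N-oxide by a dioxirane.

Now I go through the bonds. N7-O1 forms. O1-O8 breaks. O1-C3 breaks. O8-C3 rises to a double bond. That leaves O1 on N7 and makes O8 the oxygen of the ketone.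

What should the structures promise? The forecaster reasoned that the trifluoromethyl group made the dioxirane a very electrophilic oxidant. The forecaster reasoned that the ethoxy group beside N7 would slow the attack somewhat. It expected the activated dioxirane to offset that slowing. The forecaster thought that the peroxide ring opening to a carbonyl would drive the step. It reasoned, mistakenly, that the trifluoromethyl group would also favour the released ketone; such a group in fact destabilises an adjacent carbonyl. It judged that ketone formation would outweigh a penalty on the N-oxide.

How high is the saddle point? I need a reference before I compare anything. Here the level is ωB97M-V/def2-TZVP//B3LYP-D3(BJ)/def2-SVP in the gas phase, energies are told in electronic energy and a barrier is measured from the complex of the two partners, save where something else is named. The calculation gives a 22.5 kcal/mol barrier in electronic energy above the complex of the two partners at ωB97M-V/def2-TZVP//B3LYP-D3(BJ)/def2-SVP in the gas phase. The blind forecast of 12.0 kcal/mol for the barrier in electronic energy above the complex of the two partners at ωB97M-V/def2-TZVP//B3LYP-D3(BJ)/def2-SVP in the gas phase was 10.5 kcal/mol too low.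

I keep that saddle point and that complex, and I walk through the kinds of energy one at a time. The first stop is a 22.0 kcal/mol barrier in electronic energy with zero-point energy above the complex of the two partners at ωB97M-V/def2-TZVP//B3LYP-D3(BJ)/def2-SVP in the gas phase. Enthalpy is next, with a 21.3 kcal/mol barrier in enthalpy above the complex of the two partners at ωB97M-V/def2-TZVP//B3LYP-D3(BJ)/def2-SVP in the gas phase. Then I reach a 24.1 kcal/mol barrier in free energy (harmonic, 1 atm) above the complex of the two partners at ωB97M-V/def2-TZVP//B3LYP-D3(BJ)/def2-SVP in the gas phase. The other standard state brings a 24.1 kcal/mol barrier in free energy (harmonic, 1 M) above the complex of the two partners at ωB97M-V/def2-TZVP//B3LYP-D3(BJ)/def2-SVP in the gas phase.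

One definition belongs here. The treatment of low modes after Grimme places each vibration's entropy between that of a harmonic oscillator and that of a free rotor, closer to the rotor the softer the vibration, while zero-point energy and enthalpy stay harmonic.

With that treatment I have a 23.1 kcal/mol barrier in free energy (low modes after Grimme, 1 atm) above the complex of the two partners at ωB97M-V/def2-TZVP//B3LYP-D3(BJ)/def2-SVP in the gas phase. At the other standard state I have a 23.1 kcal/mol barrier in free energy (low modes after Grimme, 1 M) above the complex of the two partners at ωB97M-V/def2-TZVP//B3LYP-D3(BJ)/def2-SVP in the gas phase.

Now I hold the geometries fixed and swap the method. Level after level on the same structures (the saddle point and the minima on both sides, from B3LYP-D3(BJ)/def2-SVP), the barrier in electronic energy above the complex of the two partners in the gas phase reads 12.0 kcal/mol at B3LYP-D3(BJ)/def2-SVP, 12.4 kcal/mol at B3LYP-D3(BJ)/6-31G(d), 11.8 kcal/mol at B3LYP-D3(BJ)/def2-TZVP, 25.9 kcal/mol at M06-2X/6-31G(d) and 22.5 kcal/mol at ωB97M-V/def2-TZVP. I take the shifts one by one. From B3LYP-D3(BJ)/def2-SVP to B3LYP-D3(BJ)/6-31G(d)//B3LYP-D3(BJ)/def2-SVP the barrier, counted from the complex of the two partners, moves by 0.4 kcal/mol: the two values count as about the same; both barriers are in electronic energy in the gas phase. The next one is this: from B3LYP-D3(BJ)/def2-SVP to B3LYP-D3(BJ)/def2-TZVP//B3LYP-D3(BJ)/def2-SVP the barrier, counted from the complex of the two partners, moves by 0.2 kcal/mol: the two values count as about the same; both barriers are in electronic energy in the gas phase. The last one stands apart: from B3LYP-D3(BJ)/def2-SVP to M06-2X/6-31G(d)//B3LYP-D3(BJ)/def2-SVP the barrier, counted from the complex of the two partners, rises by 13.9 kcal/mol; both barriers are in electronic energy in the gas phase.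

The surroundings come last. Going from the gas phase to a conductor-like polarizable continuum model of acetonitrile at B3LYP-D3(BJ)/def2-SVP, in electronic energy, lowers the barrier, counted from the complex of the two partners, by 5.6 kcal/mol. The other model of that solvent comes next: going from the gas phase to the SMD (solvation model based on density) continuum model of acetonitrile at B3LYP-D3(BJ)/def2-SVP, in electronic energy, lowers the barrier, counted from the complex of the two partners, by 4.0 kcal/mol. Then I swap the solvent: going from the gas phase to a conductor-like polarizable continuum model of toluene at B3LYP-D3(BJ)/def2-SVP, in electronic energy, lowers the barrier, counted from the complex of the two partners, by 2.9 kcal/mol. Its second model completes the set: going from the gas phase to the SMD (solvation model based on density) continuum model of toluene at B3LYP-D3(BJ)/def2-SVP, in electronic energy, lowers the barrier, counted from the complex of the two partners, by 2.2 kcal/mol.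

Where does the step lead? I note a reaction energy of -30.2 kcal/mol in electronic energy between the minima at the two ends of the path at B3LYP-D3(BJ)/def2-SVP in the gas phase. The step closes with a reaction energy of -22.9 kcal/mol in electronic energy between the minima at the two ends of the path at ωB97M-V/def2-TZVP//B3LYP-D3(BJ)/def2-SVP in the gas phase. The blind forecast of -60.0 kcal/mol for the reaction energy in electronic energy between the minima at the two ends of the path at ωB97M-V/def2-TZVP//B3LYP-D3(BJ)/def2-SVP in the gas phase was 37.1 kcal/mol too low.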